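Right, everyone, take a look at this step: `Fc1cccc([C:9]([S:1][CH2:8][CH:7]=[CH2:6])=[CH2:3])c1>>Fc1cccc([C:9](=[S:1])[CH2:3][CH2:6][CH:7]=[CH2:8])c1`. What sits on the reacting atoms? Start at sulfur. S1 has two carbon neighbours, and you can read each off the drawing. On one side stands C9, which carries the aryl ring, with its fluorine in the meta position, and which is doubly bonded to C3, a methylene end. On the other side stands C8, a methylene group joined to C7, and C7 is doubly bonded to C6, another methylene end. So you have a chain of six atoms, C3, C9, S1, C8, C7, C6, with sulfur inside it and a carbon-carbon double bond at each end.

And the fluorine? It stands on the aryl ring, outside that chain, and no bond at it changes.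

Now, what has to happen to reach the right-hand side? Look at the two methylene ends, C3 and C6: C3-C6 forms. Look at sulfur: S1-C8 breaks. That makes one bond formed and one broken, and the double bonds must shift to match. C9-S1 rises to a double bond, and C8-C7 rises to a double bond. C3-C9 drops to a single bond, and C7-C6 drops to a single bond. All of this happens in the same step.

What do you end up with? You get `[CH2:8]=[CH:7][CH2:6][CH2:3][C:9](=[S:1])c1cccc(F)c1`, a thioketone. Its C9 still carries the aryl ring, and C3 is now a methylene group between C9 and C6. C8 has become the methylene end of a new double bond. Nothing enters and nothing leaves, and neither side carries a formal charge. At the saddle point the reacting atoms form a ring of six atoms, a chair.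

How high is that saddle point?

No structure was relaxed in a solvent: each number there rests on single points at the gas-phase geometries and is set against the gas phase; energies are electronic, at B3LYP-D3(BJ)/def2-SVP, the barrier counted from the minimum at the reactant end of the path; 0.5 kcal/mol or less counts as about the same. The calculation gives a barrier of 18.9 kcal/mol in the gas phase. Acetonitrile lowers the barrier by 0.9 kcal/mol in the conductor-like model and lowers it by 1.5 kcal/mol in SMD. Toluene lowers the barrier by 0.4 kcal/mol in the conductor-like model and lowers it by 1.0 kcal/mol in SMD: the first counts as about the same as in the gas phase. In the conductor-like model the barrier comes out about the same in acetonitrile and in toluene: 0.5 kcal/mol apart. Charges are IAO charges. The labelled atoms are the six of the chain as drawn, S1, C3, C6, C7, C8 and C9: at them C3-C6 forms, S1-C8 breaks, C9-S1 and C8-C7 each rise to a double bond, and C3-C9 and C7-C6 each drop to a single bond. At the transition state the labelled atoms bear 0.22 e less charge, signs aside, than at the reactant end of the path. In every 100 steps computed alike whose labelled atoms bear over 0.10 e less charge, signs aside, at the transition state, acetonitrile in the conductor-like model lowers the barrier in 31, raises it in 33 and leaves it about the same in 36: this step belongs to the 31 with the lower barrier; in SMD acetonitrile lowers this step's barrier.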